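When `Cl[C:9]#[N+:1][N-:7]c1ccccc1` adds across the triple bond of `c1cc([C:6]#[CH:3])co1`, which carbon of that triple bond goes to C9, which goes to N7, and how do the two resulting transition states compare?

Two new bonds have to be made: C9 has to bond to one end of the triple bond C3-C6, and N7 has to bond to the other. No bond is drawn as broken outright: C9-N1, N1-N7 and C3-C6 stay in the product ring, which is five-membered. In the starting dipole, C9 carries the chlorine and is triple-bonded to N1, which bears a formal positive charge. N7, bonded to N1 and to the phenyl ring, bears a formal negative charge. In the other molecule, C6 carries the furan ring and C3 carries the hydrogen.

That gives a fork. On the substituted carbon at nitrogen path, C9-C3 and N7-C6 form, and the product is `Cl[c:9]1[cH:3][c:6](-c2ccoc2)[n:7](-c2ccccc2)[n:1]1`. Its furan ring stands on the ring carbon next to the phenyl-bearing N7, and C3 lies between C6 and C9. On the substituted carbon at carbon path, C9-C6 and N7-C3 form, and the product is `Cl[c:9]1[n:1][n:7](-c2ccccc2)[cH:3][c:6]1-c1ccoc1`. Its furan ring stands on the ring carbon next to the chlorine-bearing C9, and C3 is bonded to N7. Both paths build their ring from the same five atoms, and what differs is which carbon meets which end.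

Progress along each path is followed through bond orders, and the bond orders are of Wiberg's kind, in the IAO basis, at B3LYP-D3(BJ)/def2-SVP. What are the lengths of the forming bonds at each transition state, and what progress have those bonds made? How high is each barrier, and which path is favoured?

Take the substituted carbon at nitrogen path. Its reacting atoms, C9, N1, N7, C6 and C3, form a ring of five atoms, and the optimised structure has lengths of 2.36 Å for C9-C3 and 2.75 Å for N7-C6 at the transition state of the substituted carbon at nitrogen path. In terms of progress, the two forming bonds have made 11% of their change in bond order on average.

Now the substituted carbon at carbon path. Its reacting atoms also form a ring of five atoms, and here the calculation finds lengths of 2.39 Å for C9-C6 and 2.42 Å for N7-C3 at the transition state of the substituted carbon at carbon path. In terms of progress, the two forming bonds have made 14% of their change in bond order on average.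

The barriers come next. What follows is electronic energy at ωB97M-V/def2-TZVP on geometries from B3LYP-D3(BJ)/def2-SVP in the gas phase wherever nothing else is named, with each barrier counted from the separated molecules. Side by side, from the substituted carbon at nitrogen path to the substituted carbon at carbon path the barrier in electronic energy above the separated molecules at ωB97M-V/def2-TZVP//B3LYP-D3(BJ)/def2-SVP in the gas phase goes up by 3.0 kcal/mol, from 3.1 kcal/mol to 6.1 kcal/mol. For the choice between the two, the substituted carbon at nitrogen path is favoured over the substituted carbon at carbon path, of the paths computed.

Which features of the two saddle points stand apart? Where do they stand along their paths? The transition state is early in both paths. What of the progress of the forming bonds? The mean share of their change in bond order that the two forming bonds have made at the transition state of the substituted carbon at nitrogen path, 11%, and that at the transition state of the substituted carbon at carbon path, 14%, are about the same. Do the two forming bonds of each path keep pace with one another? The synchronicity at the transition state of the substituted carbon at nitrogen path, 0.66, is smaller than that at the transition state of the substituted carbon at carbon path, 0.94. Bond by bond, at the transition state of the substituted carbon at carbon path, C9-C6 and N7-C3 are about equally far along.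

And the products? The reaction energy in electronic energy between the separate, relaxed molecules of the two sides at ωB97M-V/def2-TZVP//B3LYP-D3(BJ)/def2-SVP in the gas phase on the substituted carbon at nitrogen path, -116.2 kcal/mol, and that on the substituted carbon at carbon path, -116.3 kcal/mol, are about the same.

A second pair of barriers comes from the level of the geometries, and the barrier in electronic energy above the separated molecules at B3LYP-D3(BJ)/def2-SVP in the gas phase on the substituted carbon at nitrogen path, -1.7 kcal/mol, is lower than that on the substituted carbon at carbon path, 2.4 kcal/mol.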